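What sits on the reacting atoms? In `FC(F)(F)[C@@H:7]1[CH:2]=[CH:5][CH:9]=[CH:1]1` the ring has five carbons. C7 is the one saturated ring carbon; it bears H7 and the trifluoromethyl group. Its ring neighbours are C2 and C1, each the end of a double bond.

Which bonds must change to reach `FC(F)(F)[C:7]1=[CH:2][CH:5]=[CH:9][CH2:1]1`? H7-C7 breaks and H7-C1 forms. C7-C2 rises to a double bond and C2-C5 drops to a single bond. C5-C9 rises to a double bond and C9-C1 drops to a single bond. The trifluoromethyl group then stands on a carbon of the diene, and C1 is the saturated carbon.

How high would one expect the climb to be? The forecaster reasoned that the ring holds C7 and C1 close, so that the hydrogen should have a short way to go. It reasoned that the cost should come from partly giving up the bond to hydrogen and from some pyramidalization of the ring. The forecaster thought that the trifluoromethyl group would weaken H7-C7 and would steady negative charge building up in the ring carbons. It therefore expected some help from that group.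

How was the reaction energy expected to come out? The forecaster judged that moving a substituent from the saturated carbon to a diene carbon should help slightly, while it held that this group on an alkene carbon would give no special gain. The product was expected to lie somewhat below the reactant.

On conventions: energies are given in electronic energy at ωB97M-V/def2-TZVP//B3LYP-D3(BJ)/def2-SVP in the gas phase, unless something else is named, and a barrier is counted from the reactant at its lowest located minimum.

How high is the saddle point? The calculation gives a barrier of 28.0 kcal/mol in electronic energy above the reactant at its lowest located minimum at ωB97M-V/def2-TZVP//B3LYP-D3(BJ)/def2-SVP in the gas phase. The blind forecast of 25.0 kcal/mol for the barrier in electronic energy above the reactant at its lowest located minimum at ωB97M-V/def2-TZVP//B3LYP-D3(BJ)/def2-SVP in the gas phase came out 3.0 kcal/mol too low.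

Where does the product end up? The blind forecast of -2.5 kcal/mol for the reaction energy in electronic energy between the separate, relaxed molecules of the two sides at ωB97M-V/def2-TZVP//B3LYP-D3(BJ)/def2-SVP in the gas phase came out 1.1 kcal/mol too low, which counts as a hit.

What does the kind of energy do to the number? According to the calculation, going from electronic energy to electronic energy with zero-point energy lowers the barrier by 2.4 kcal/mol. Next, going from electronic energy to enthalpy lowers the barrier by 2.5 kcal/mol. With the thermal terms of the free energy, going from electronic energy to free energy (harmonic, 1 atm) lowers the barrier by 2.4 kcal/mol. With the other treatment of the soft vibrations, going from electronic energy to free energy (low modes after Grimme, 1 atm) lowers the barrier by 2.3 kcal/mol.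

What remains is the standard state. For a dissolved species the free energy refers to a concentration of one mole per litre, where the gas convention refers to a pressure of one atmosphere. With that reference the calculation gives a barrier of 25.7 kcal/mol in free energy (low modes after Grimme, 1 M) above the reactant at its lowest located minimum at ωB97M-V/def2-TZVP//B3LYP-D3(BJ)/def2-SVP in the gas phase.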